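`N[c:8]1cc[o:9][c:11]1[CH3:1]` is the starting structure of the first reaction, and `N#CC[C@@H:6]1[O:7][CH2:2]1` is that of the second reaction. The first molecule is a furan: a ring of five members with one oxygen and four carbons. O9 is the ring oxygen. C11 is the ring carbon next to O9 and bears the methyl group, whose carbon is C1. C8 is the ring neighbour of C11 and bears an amino group. The two remaining ring carbons carry one hydrogen each and have no label. The whole change is drawn as `N[c:8]1cc[o:9][c:11]1[CH3:1]>>N[C@:8]1([CH3:1])C=C[O+:9]=[C-:11]1`. The methyl group moves from one ring carbon to its neighbour. C1-C11 breaks, and C1-C8 forms. One bond breaks and one forms, and the ring stays closed. In the product `N[C@:8]1([CH3:1])C=C[O+:9]=[C-:11]1`, C8 holds four single bonds, to C1, to the amino nitrogen, to C11 and to an unlabelled ring carbon, and it is drawn as a stereocentre. C11 has no substituent outside the ring; it is drawn with a negative formal charge and with a double bond to O9, which is drawn with a positive formal charge. The link between C11 and C8 is drawn single in the product, and the two unlabelled ring carbons share a double bond.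

The starting molecule of the second reaction is an epoxide: a ring of three members, one oxygen and two carbons. O7 is the oxygen, and C6 and C2 are the carbons. C6 bears one hydrogen and a side chain made of a methylene group and a cyano group, and it is drawn as a stereocentre. C2 bears two hydrogens, one of them H2. The change is drawn as `N#CC[C@@H:6]1[O:7][CH2:2]1>>N#CC[CH2:6][O+:7]=[CH-:2]`. C2-H2 breaks and C6-H2 forms: the hydrogen moves from one ring carbon to its neighbour. C6-C2 breaks as well, and the ring opens. One bond forms and two break. The product `N#CC[CH2:6][O+:7]=[CH-:2]` is an open chain: the cyano group, two methylene groups, O7 and C2. C6 is one of the two methylene groups and is a stereocentre no longer. C2 keeps one hydrogen and is drawn with a negative formal charge and a double bond to O7, which is drawn with a positive formal charge.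

Read off the drawings, the two reactions share several features. In each, a group moves from one carbon to the carbon beside it, and the carbon that gives it up stands next to the oxygen. Each product contains an oxygen with a positive formal charge, doubly bonded to a carbon with a negative formal charge. Each molecule carries a nitrogen group that takes no part in the listed changes: an amino group in the one, a cyano group in the other. At each transition state three of the four named atoms form a ring, and a bond that changes lies outside it. The drawings also differ in many points. The group that moves is a methyl group in the first reaction and a hydrogen atom in the second reaction. The furan ring stays closed, whereas the epoxide ring opens. A stereocentre appears in the first reaction and disappears in the second reaction. Which of these points enters the comparison of the energies? In terms of the atoms involved, one or more of the bonds that form or break in the second reaction end at a hydrogen atom, in the first reaction none does; both start from one molecule and end as one. How high is each barrier, and what does each further kind of energy do to it?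

Each barrier is counted from the minimum at the reactant end of the path; all stand at ωB97M-V/def2-TZVP on geometries from B3LYP-D3(BJ)/def2-SVP in the gas phase. Zero-point and thermal terms come from the frequencies at B3LYP-D3(BJ)/def2-SVP, at 298.15 K. For the first reaction, in kcal/mol: 76.3 in electronic energy, 74.5 with zero-point energy, 74.0 as an enthalpy, 75.8 as a free energy (harmonic, 1 atm), 75.4 as a free energy (low modes after Grimme, 1 M). From electronic energy to free energy, the second reaction's barrier in kcal/mol reads 79.6, 76.1 (zero-point energy added), 76.2 (enthalpy), 76.0 (free energy, harmonic, 1 atm), 75.9 (free energy, low modes after Grimme, 1 M).

Next comes the zero-point step: zero-point energy shifts the second reaction's barrier by -3.5 kcal/mol and the first reaction's by -1.8 kcal/mol; 1.7 kcal/mol lies between the two steps, and the lower one is the second reaction's. What does the later thermal step do to each barrier? In the calculation, going from enthalpy to free energy (harmonic, 1 atm) moves the first reaction's barrier by +1.8 kcal/mol and the second reaction's by -0.2 kcal/mol: the first reaction's step is the higher by 2.0 kcal/mol. How does each zero-point step stand among computed reactions of its own kind? Within its own set, the first reaction's zero-point step, -1.8 kcal/mol, lies between the first and the last tenth of the 4,051 computed reactions from one molecule with no hydrogen among the atoms whose bonds form or break: median -1.8 kcal/mol, first and last tenth -3.3 kcal/mol and -0.8 kcal/mol. In turn, -3.5 kcal/mol is the second reaction's zero-point step; the 2,900 computed reactions from one molecule with a hydrogen among the atoms whose bonds form or break have a median of -3.7 kcal/mol, with the first tenth at -5.5 kcal/mol and the last at -2.6 kcal/mol: it lies between the two tenths. What does the change of standard state contribute? From 1 atm to 1 M neither free-energy barrier moves: in each reaction one species becomes one saddle point. Set side by side at the two ends of the sequence, in electronic energy the second reaction's barrier is the higher by 3.3 kcal/mol, in free energy (low modes after Grimme, 1 M) by 0.5 kcal/mol: the gap has shrunk by 2.8 kcal/mol. How often does a pair of this kind order its zero-point steps in this way? As in 81 of 100 pairs of this kind, the reaction with a hydrogen among the atoms whose bonds form or break has the lower zero-point step.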